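The forecaster could see the structures and the bonds that change, and it could see no number from the calculation. The step as drawn is `[CH2:1]=[C:6](n1cncn1)c1c(OCCC(C)C)ccc(Cl)c1.[CH2:3][N:9](C)C>>Clc1cc(c(cc1)OCCC(C)C)[C:6](n1cncn1)[CH2:1][CH2:3][N:9](C)C`. What happens here is an attack of a carbon radical on the unsubstituted end of a vinyl arene. In the substrate, C1 is a methylene group doubly bonded to C6, and C6 bears an aryl ring and a triazole ring joined through nitrogen. The dimethylaminomethyl radical has its unpaired electron on C3, which is bonded to N9. In the drawn product, C1-C3 is a new bond, C1-C6 drops to a single bond, and the unpaired electron stands on C6. Two things have to be known beyond that drawing: how high the barrier is, and how long C1-C3 is at the saddle point.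

The forecaster reasoned that the dimethylaminomethyl radical was nucleophilic and fairly high in energy. The forecaster judged the substrate a good acceptor, with C1 open to attack. The radical at C6 was expected to be well stabilised by the aryl ring and the triazole. The forecaster concluded that a polar match and clear exothermicity would give an early transition state. The forecaster argued that the contacts holding the partners together would be partly given up at that transition state. The forecaster assumed that reorganisation and tightening soft modes would add free energy on top of the electronic barrier. At such an early transition state the forming C1-C3 bond should be long.

For the energies that come next, barriers start from the two partners' complex, in gas-phase free energy (low modes treated after Grimme, 298 K, 1 atm). Both energies and geometries were obtained with a neural network potential, OrbMol v2.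

What is at stake in the step overall? The addition has a reaction energy that comes to -16.7 kcal/mol between the two end minima. And how high is the climb? The calculation yields a barrier that comes to 7.2 kcal/mol. The blind forecast of 6.5 kcal/mol for the barrier came out 0.7 kcal/mol too low. One arrangement and conformer of the partners was followed, and a lower one may exist.

What of the bond between the two alkene carbons? The optimised structures give C1-C6 of length 1.33 Å at the path's reactant end, a C1-C6 distance of 1.35 Å in the transition state and a C1-C6 distance of 1.49 Å at the product end. And the bond between C3 and its nitrogen? Computed values for it are an N9-C3 distance of 1.37 Å at the reactant end, an N9-C3 distance of 1.36 Å at the saddle point and an N9-C3 distance of 1.45 Å at the end of the path.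

That leaves the new bond. Two values describe it: a C1-C3 distance of 1.56 Å in the path's last minimum and a C1-C3 distance of 2.41 Å in the transition state. The forecast of 2.37 Å for C1-C3 proved 0.04 Å too short. The potential aims to copy ωB97M-V with def2-TZVPD.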